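At the reactant end of the path stand two separate molecules, and the reaction as drawn is `COC(=O)[N-:9]/[N+:3](C)=[N:5]/C.CC(=O)[C:2]#[CH:6]>>COC(=O)[N:9]1[N:3](C)[N:5](C)[C:2](C(C)=O)=[CH:6]1`. As drawn, from left to right, this step is a 1,3-dipolar cycloaddition of an azimine to an alkyne.

The azimine is a chain of three nitrogens. N9, at one end, carries the formal negative charge and the methoxycarbonyl group. N3, in the middle, carries the formal positive charge and a methyl group. N5, at the other end, carries a second methyl group and is joined to N3 by a double bond. The alkyne has two carbons joined by a triple bond: C2 carries the acetyl group and C6 carries a hydrogen. In the drawn product, N5 is bonded to C2 and N9 is bonded to C6. Two bonds form, N5-C2 and N9-C6. N5-N3 drops to a single bond, and C2-C6 drops to a double bond. The product as drawn holds a five-membered ring of three nitrogens and two carbons, and it has no formal charges. Read round the ring, the atoms are N9, N3, N5, C2 and C6, and then N9 again. Every substituent stays on its atom, and no atom leaves, so the product contains all the atoms of both molecules.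

Three matters stay open. Where along the path does the transition state lie? How high is it? Do N5-C2 and N9-C6 form together, or does one come before the other?

Two conventions apply from here on. For the energies, what follows is electronic energy at B3LYP-D3(BJ)/def2-SVP in the gas phase wherever nothing else is named, with each barrier counted from the complex of the two partners. For the bonds, charges are IAO charges and bond orders are Wiberg bond orders in the IAO basis.

The things to look at in the pair of molecules are the gap between N5 and C2 and the gap between N9 and C6. In the calculation, at 2% of the stretch of the path in which the bonds change the electronic energy at B3LYP-D3(BJ)/def2-SVP in the gas phase is 3.6 kcal/mol above the complex of the two partners, with N5-C2 at 2.88 Å (bond order 0.04), N9-C6 at 2.38 Å (0.11).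

The next place to look is the top of the energy profile. The transition state comes at 28% of the stretch of the path in which the bonds change, and judged by how far the bond changes have come, the transition state is early. Which of the two gaps has closed further at this saddle point? At 28% of the stretch of the path in which the bonds change the electronic energy at B3LYP-D3(BJ)/def2-SVP in the gas phase is 8.7 kcal/mol above the complex of the two partners, with N5-C2 at 2.67 Å (bond order 0.14), N9-C6 at 1.89 Å (0.45). At the transition state, N5-C2 is less advanced than N9-C6. The saddle point carries a barrier in electronic energy above the complex of the two partners at B3LYP-D3(BJ)/def2-SVP in the gas phase that comes to 8.7 kcal/mol. Beside it stands a barrier in electronic energy above the complex of the two partners at ωB97M-V/def2-TZVP//B3LYP-D3(BJ)/def2-SVP in the gas phase that comes to 12.9 kcal/mol.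

How do the two new bonds go along the whole path? The path runs in one stage. Along the path N9-C6 changes before N5-C2. In terms of progress, N9-C6 reaches half of its change at 32% of the stretch of the path in which the bonds change, and N5-C2 reaches half of its change at 69% of that stretch.

The same two gaps are worth reading once more, now at a point past the saddle. At 74% of the stretch of the path in which the bonds change the electronic energy at B3LYP-D3(BJ)/def2-SVP in the gas phase is 7.8 kcal/mol below the complex of the two partners, with N5-C2 at 1.97 Å (bond order 0.62), N9-C6 at 1.45 Å (0.98). The point at 74% of that stretch is not the path's end: its energy stands 44.3 kcal/mol above the minimum at the product end of the path. The step as a whole comes with a -52.1 kcal/mol reaction energy in electronic energy between the minima at the two ends of the path at B3LYP-D3(BJ)/def2-SVP in the gas phase.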